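The reactant `C[C:3](=O)[CH:5](O)/[C:1](C)=[CH:8]\C` carries its reacting atoms in a short chain. C5 bears a hydroxyl group and a hydrogen. On one side it is bonded to the acetyl carbon C3, on the other to the alkene carbon C1. C1 has a methyl group and is double-bonded to C8, which has a methyl group and a hydrogen of its own. In the product `C[C:3](=O)[C:1]1(C)[CH:8](C)[CH:5]1O` the acetyl group stands on C1, and C1, C8 and C5 make up a three-membered ring as drawn. Reading one structure against the other, C3-C1 forms and C5-C8 forms, C5-C3 breaks, and C1-C8 drops to a single bond. The reacting atoms C1, C3, C5 and C8 form a ring of four atoms at the transition state.

What would one expect from these structures alone? The forecaster reasoned that the methyl-bearing C1 would be the alkene end that is attacked more readily, and that C3 could reach it across the allylic framework. It reasoned that the carbonyl oxygen should make C3 a workable bridging atom between C5 and C1. The hydroxyl group on C5 was expected to support positive character there as the acetyl group departs, so that C8 could take up C5 in a closing phase. The forecaster concluded that C3 would bind to C1 while still attached to C5, and that the loss of the old bond to C5 would come afterwards. It pictured a bridging stage and then a ring-shift stage across a single saddle point, with that saddle point expected roughly midway. For a neutral acyl shift joined to the closing of a small ring the forecaster expected a high barrier.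

Two conventions are needed for following the path: by bond order is meant the Wiberg bond order in the IAO basis, and energies are given in electronic energy at B3LYP-D3(BJ)/def2-SVP in the gas phase, unless something else is named, and a barrier is counted from the minimum at the reactant end of the path.

The place to look at the reactant end is the gap between C3 and C1, set against the bond that still ties C3 to C5: at 1% of the stretch of the path in which the bonds change the electronic energy at B3LYP-D3(BJ)/def2-SVP in the gas phase is 38.6 kcal/mol above the minimum at the reactant end of the path, with C5-C8 at 2.50 Å (bond order 0.01), C3-C1 at 1.95 Å (0.23), C5-C3 at 1.48 Å (0.98). Concerning the sequence of these two bonds, the blind forecast that C3-C1 would change before C5-C3 along the path holds: along the path C3-C1 changes before C5-C3. For the ring-closing bond, along the path C3-C1 changes before C5-C8.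

The next question is where the top of the path stands. In the calculation, the transition state lies at 43% of the stretch of the path in which the bonds change. On its character: the blind forecast that the transition state would be central holds: judged by how far the bond changes have come, the transition state is central. At the top, the calculation arrives at a barrier in electronic energy above the minimum at the reactant end of the path at B3LYP-D3(BJ)/def2-SVP in the gas phase that comes to 72.7 kcal/mol, and a single-point refinement on the same geometry yields a barrier in electronic energy above the minimum at the reactant end of the path at ωB97M-V/def2-TZVP//B3LYP-D3(BJ)/def2-SVP in the gas phase that comes to 75.0 kcal/mol. The blind forecast of 42.0 kcal/mol for the barrier in electronic energy above the minimum at the reactant end of the path at B3LYP-D3(BJ)/def2-SVP in the gas phase came out 30.7 kcal/mol too low.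

As to how the profile is divided, the blind forecast that the path would run in two stages does not hold: the path runs in one stage.

What remains is the product end, where the distance from C5 to C8 and the separation of C5 from C3 are the quantities to read: at 99% of the stretch of the path in which the bonds change the electronic energy at B3LYP-D3(BJ)/def2-SVP in the gas phase is 29.1 kcal/mol above the minimum at the reactant end of the path, with C5-C8 at 1.65 Å (bond order 0.90), C3-C1 at 1.49 Å (0.99), C5-C3 at 2.25 Å (0.07).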